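`C=[CH:3][O:5][CH2:4][O:6]NN`

The bonds to make and break, C3-O6, C3-O5 and C4-O6, all lie in this reaction: `C=[CH:3][O:5][CH2:4][O:6]NN>>[O:5]=[CH2:4].C=[CH:3][O:6]NN`. A class here gathers steps in which the same bonds change; in this step a carbon-oxygen bond forms, two carbon-oxygen bonds break and a carbon-oxygen single bond becomes a double bond; its fellow members are steps that start from one molecule, from two public data sets, recomputed here. Of a structure only the changing bonds, and which of them have an atom in common, decide on membership; 10 non-hydrogen atoms is the largest member's size.

The reactant is one open chain with no formal charge on any atom. A vinyl group sits on O5 through its inner carbon C3, which carries one hydrogen and a double bond to an unlabelled methylene end. O5 links C3 to C4, a methylene carbon with two hydrogens, and the second oxygen on C4 is O6. That makes C4 the one carbon in the chain bonded to two oxygens. O6 is bonded on its far side to a nitrogen with one hydrogen, and this nitrogen ends the chain in a second nitrogen with two hydrogens. C3 and O6 are joined in the reactant through O5 and C4 alone. In the step, C3-O6 forms, C3-O5 breaks and C4-O6 breaks, while C4-O5 rises to a double bond. At the saddle point the reacting atoms C3, O5, C4 and O6 form a ring of four atoms. One molecule gives two. One product is formaldehyde, with O5 doubly bonded to C4 and C4 keeping its two hydrogens. In the other, the new link is C3-O6: C3 now bears O6 in the place of O5, and O6 bears C3 in the place of C4.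

B3LYP-D3(BJ)/def2-SVP for energies, geometries and harmonic frequencies alike, an ideal gas at 298.15 K and 1 atm; in this class one molecule passes through the saddle point, and barriers count from the minimum at the reactant end of the path. From electronic to Gibbs free energy a barrier adds three changes: zero-point energy, thermal enthalpy, and entropy times minus the temperature. This step's barrier: 70.3 kcal/mol in electronic energy, 67.1 kcal/mol in free energy; the correction is -3.2 kcal/mol. Four in five of 110 counted steps of the class show a correction from -3.4 kcal/mol to -0.9 kcal/mol, median -2.1 kcal/mol; this step's correction lies inside that range. With 2.1 kcal/mol taken off, the electronic barrier met the barrier in free energy within 1.3 kcal/mol in at least four of five counted steps; the same serves for a further step of the class. Tried on this step: 70.3 kcal/mol with 2.1 kcal/mol taken off comes to 68.2 kcal/mol; the calculation gives 67.1 kcal/mol: 1.1 kcal/mol off, inside the margin.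

How often such an estimate holds was counted on some computed cases of the class; for further cases it may hold less often.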